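Start with the drawings. In `C/[N:5]=[N+:8](\C)[N-:1]C(C)=O`, N1 carries the acetyl group and the formal negative charge, N8 carries a methyl group and the formal positive charge, and N5, doubly bonded to N8, carries the second methyl group. In `[CH2:2]=[CH:7]C(=O)OC`, the methyl ester group sits on C7, and C2 is the unsubstituted methylene end of the double bond. The product `COC(=O)[C@@H:7]1[CH2:2][N:5](C)[N:8](C)[N:1]1C(C)=O` tells us what has to happen. N5-C2 forms and N1-C7 forms, closing a ring of five atoms: N1, N8, N5, C2 and C7. N5-N8 drops to a single bond, and so does C2-C7.

At the saddle point the reacting atoms form a ring of five atoms, and the shape is exo, with the ester carbonyl group s-trans to the reacting C2-C7 double bond. That saddle point and the minima on both sides were optimised at B3LYP-D3(BJ)/def2-SVP. Each other level is a single point on those geometries. Anyone planning around this reaction has two plain questions. How high is the barrier to joining these two molecules? And how far does that number differ from one level to another?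

What follows is electronic energy at B3LYP-D3(BJ)/def2-SVP in the gas phase wherever nothing else is named, with each barrier counted from the separated molecules. Take the shifts before the barriers. In electronic energy in the gas phase, the change from B3LYP-D3(BJ)/def2-SVP to B3LYP/def2-SVP//B3LYP-D3(BJ)/def2-SVP raises the barrier, counted from the separated molecules, by 9.0 kcal/mol. The second single point comes next: in electronic energy in the gas phase, the change from B3LYP-D3(BJ)/def2-SVP to PBE0-D3(BJ)/def2-SVP//B3LYP-D3(BJ)/def2-SVP lowers the barrier, counted from the separated molecules, by 1.5 kcal/mol.

Now for the barriers themselves: on the geometries optimised at B3LYP-D3(BJ)/def2-SVP, the saddle point's and those of the minima on both sides, the barrier in electronic energy above the separated molecules in the gas phase comes to 3.4 kcal/mol at B3LYP-D3(BJ)/def2-SVP, 12.5 kcal/mol at B3LYP/def2-SVP and 1.9 kcal/mol at PBE0-D3(BJ)/def2-SVP.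

That leaves the far end of the step. Where does the product lie relative to the two separated starting molecules? The calculation has a reaction energy in electronic energy between the separate, relaxed molecules of the two sides at B3LYP-D3(BJ)/def2-SVP in the gas phase that comes to -48.4 kcal/mol. Next comes a reaction energy in electronic energy between the separate, relaxed molecules of the two sides at B3LYP/def2-SVP//B3LYP-D3(BJ)/def2-SVP in the gas phase that comes to -39.1 kcal/mol. The third level gives a reaction energy in electronic energy between the separate, relaxed molecules of the two sides at PBE0-D3(BJ)/def2-SVP//B3LYP-D3(BJ)/def2-SVP in the gas phase that comes to -56.8 kcal/mol. Outside that comparison, ωB97M-V/def2-TZVP, which benchmarks usually find more accurate, gives this step a barrier of 11.3 kcal/mol on the same geometries. ωB97M-V/def2-TZVP also gives this step a reaction energy of -50.2 kcal/mol, though it may overshoot there.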